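`C1[O:9][C@H:1]2C[C@@H:7]12`

On C1 of the reactant `C1[O:9][C@H:1]2C[C@@H:7]12` sit H1, the ring oxygen O9, a methylene group and C7. On C7 sit C1, its own hydrogen and two methylene groups. One of these methylene groups is the one that C1 carries, and the other is bonded to O9. The bicycle thus holds a three-membered ring of carbons and a four-membered ring with the oxygen in it, and the two rings share one bond. That shared bond is C7-C1.

The other side of the step is `C1[O+:9]=[C-:1]C[CH2:7]1`, a single five-membered ring. O9 carries a positive formal charge in this drawing and C1 a negative one. C1 has two neighbours left, O9 and a methylene group, and C7 bears the former H1 beside its own hydrogen. Reading one drawing against the other, C7-H1 forms, while C1-H1 and C7-C1 break, so one bond forms and two break. O9-C1 gains double-bond character.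

What would one foresee from these drawings? The forecaster pictured the step in reverse, as a carbene with an oxygen on it inserting into a carbon-hydrogen bond. The forecaster reasoned that the forward step should pay for two lost bonds and regain only part of that cost. The transition state should therefore come late, with the hydrogen still partly bound. The forecaster argued that C7-C1 should stretch and break first, and that H1 would slide from C1 to C7 only then. A carbenic centre should develop at C1 along the way, with a radical or cationic site at C7. The carbon-carbon bond would then be essentially gone before the hydrogen shift was complete. The forecaster concluded that the path would run in two stages. The forecaster judged the height of the barrier from the small rings at one end and the stabilised carbene at the other.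

Two conventions come before the path itself. Throughout, energies are given in electronic energy at B3LYP-D3(BJ)/def2-SVP in the gas phase, unless something else is named, and a barrier is counted from the minimum at the reactant end of the path. Likewise, by bond order is meant the Wiberg bond order in the IAO basis.

What are the three distances around H1 and the shared bond at a point low on the climb? At 3% of the stretch of the path in which the bonds change the electronic energy at B3LYP-D3(BJ)/def2-SVP in the gas phase is 33.8 kcal/mol above the minimum at the reactant end of the path, with C7-H1 at 1.93 Å (bond order 0.03), C1-H1 at 1.11 Å (0.90), C7-C1 at 1.79 Å (0.85).

Where on the path does the saddle point stand? The transition state lies at 41% of the stretch of the path in which the bonds change. And the three bonds at the top of the climb? At 41% of the stretch of the path in which the bonds change the electronic energy at B3LYP-D3(BJ)/def2-SVP in the gas phase is 59.0 kcal/mol above the minimum at the reactant end of the path, with C7-H1 at 1.35 Å (bond order 0.45), C1-H1 at 1.38 Å (0.46), C7-C1 at 1.86 Å (0.52). Now its position. The blind forecast that the transition state would be late does not hold: judged by how far the bond changes have come, the transition state is central.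

How high is that top? The climb comes out as a barrier in electronic energy above the minimum at the reactant end of the path at B3LYP-D3(BJ)/def2-SVP in the gas phase that comes to 59.0 kcal/mol. Beside it stands a barrier in electronic energy above the minimum at the reactant end of the path at ωB97M-V/def2-TZVP//B3LYP-D3(BJ)/def2-SVP in the gas phase that comes to 57.2 kcal/mol. The blind forecast of 41.0 kcal/mol for the barrier in electronic energy above the minimum at the reactant end of the path at B3LYP-D3(BJ)/def2-SVP in the gas phase was 18.0 kcal/mol too low.

Do the bonds change together or one after the other? C7-H1 is half changed at 43% of the stretch of the path in which the bonds change; C1-H1 is half changed at 41% of that stretch; C7-C1 is half changed at 43% of that stretch. On the sequence of the bonds, the blind forecast that C7-C1 would change before C1-H1 along the path stays open: the calculation does not settle it.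

The shape of the whole path comes next. The forecast that the path would run in two stages does not hold: the path has a single stage.

What do the same three bonds show on the far side of the saddle point? At 96% of the stretch of the path in which the bonds change the electronic energy at B3LYP-D3(BJ)/def2-SVP in the gas phase is 33.8 kcal/mol above the minimum at the reactant end of the path, with C7-H1 at 1.11 Å (bond order 0.90), C1-H1 at 2.05 Å (0.03), C7-C1 at 2.08 Å (0.10). At 96% of that stretch the path is not yet at its end: the energy there lies 29.7 kcal/mol above the minimum at the product end of the path. The step has a reaction energy in electronic energy between the minima at the two ends of the path at B3LYP-D3(BJ)/def2-SVP in the gas phase that comes to 4.1 kcal/mol.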